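Which bonds have to be made and broken in `Clc1ccccc1[C@@H:3]1[CH:2]=[CH:7][O:4]1>>Clc1ccccc1/[CH:3]=[CH:2]/[CH:7]=[O:4]`? Read them off the drawing. O4-C3 breaks. C2-C3 rises to a double bond. O4-C7 rises to a double bond. C7-C2 drops to a single bond. Notice what is missing from that count: no new connection between atoms appears, and the one connection lost is O4-C3.

What does the left side look like? It is a ring of four atoms: C3, C2, C7 and O4. O4 joins C3 to C7 as the ring oxygen, and the double bond of the ring is C7-C2. C3 carries a hydrogen and the chlorophenyl ring, whose chlorine stands on the carbon next to the point of attachment. C2 and C7 each carry one hydrogen.

And the right side? It is an open chain, with the chlorophenyl ring on C3, a double bond C2-C3 drawn trans, and an aldehyde at the end, where C7 holds O4 by a double bond. The single bond C7-C2 joins the two double bonds.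

What becomes of the stereocentre? C3 is a stereocentre on the left, and on the right it is one carbon of the trans double bond and a stereocentre no more.

How do you book the electrons? Two curved arrows do it. One carries the pair of O4-C3 into C2-C3, and the other carries the pi pair of C7-C2 into O4-C7. Neither side has a formal charge. Both sides hold the same atoms, so this is an isomerisation of one molecule, with no partner and no fragment leaving. The chlorophenyl ring stands outside all of this: none of its bonds changes as drawn.

What does it cost to pass from the ring to the chain?

No structure was relaxed in a solvent: each number there rests on single points at the gas-phase geometries and is set against the gas phase; energies are electronic, at B3LYP-D3(BJ)/def2-SVP, the barrier counted from the minimum at the reactant end of the path; 0.5 kcal/mol or less counts as about the same.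

In the calculation, this ring opening has a barrier of 18.5 kcal/mol in the gas phase.

With the conductor-like model, acetonitrile lowers the barrier by 2.1 kcal/mol; toluene lowers it by 1.1 kcal/mol.

With SMD, acetonitrile lowers the barrier by 1.6 kcal/mol; toluene lowers it by 0.8 kcal/mol.

The conductor-like model and SMD lie within 0.5 kcal/mol of each other in the barrier, for each solvent.

The charges are IAO charges.

The labelled atoms are the ring atoms of the drawn reactant, C3, C2, C7 and O4, and at them O4-C3 breaks, O4-C7 rises to a double bond, C2-C3 rises to a double bond and C7-C2 drops to a single bond.

The labelled atoms bear 0.16 e more charge, whatever its sign, at the transition state than at the reactant end of the path.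

In every 100 steps computed alike whose labelled atoms bear over 0.10 e more charge, signs aside, at the transition state, acetonitrile in the conductor-like model lowers the barrier in 64, raises it in 15 and leaves it about the same in 21: this step belongs to the 64 with the lower barrier; in SMD acetonitrile lowers this step's barrier.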